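In `CC(=O)/[CH:6]=[CH:8]/[CH2:1][SiH2:4]C>>CC(=O)[C@@H:6]([SiH2:4]C)[CH:8]=[CH2:1]`, the silicon atom Si4 carries one methyl group and two hydrogens, and its remaining bond runs to the methylene carbon C1. C1 is joined by a single bond to C8, and C8 is joined by a double bond to C6, each of these two alkene carbons bearing one hydrogen. C6 also bears an acetyl group, attached through its carbonyl carbon. The reactant is an unsaturated methyl ketone with the silyl group at the far end of its chain. The silyl group migrates across the three-carbon unit of C1, C8 and C6: Si4-C1 breaks and Si4-C6 forms as a new bond. Within that unit, C1-C8 rises to a double bond and C8-C6 drops to a single bond. The product is a ketone with a new stereocentre at C6, which now bears silicon and a vinyl group whose methylene end is C1.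

The numbers of 51 reactions of our own computing, each, as drawn, a 1,3-silyl shift of an allylsilane, stand together on a card (a summary in numbers, counted over reactions of one class) of this reaction's class; these reactions all start from an allylsilane with an (E) group at position 3 and one methyl group and two hydrogens on silicon. Electronic energies throughout, at ωB97M-V/def2-TZVP//B3LYP-D3(BJ)/def2-SVP in the gas phase; barriers are measured from the minimum at the reactant end of the path. Eight of ten barriers of the card lie between 43.3 kcal/mol and 50.6 kcal/mol; the median is 47.5 kcal/mol. The card's test on itself: each member is left out in turn and given the median of the others; the mean absolute error is 2.5 kcal/mol, and 53% of the estimates lie within two kcal/mol. This reaction's own estimate, made without it, is 47.5 kcal/mol. This reaction's calculated barrier is 40.6 kcal/mol. Against the card's middle eight tenths this barrier lies under the span's lower end. Estimate and calculation lie 6.9 kcal/mol apart, the estimate too high; on the mean the card errs by 2.5 kcal/mol, so this miss is the larger. At the saddle point, Si4-C6: between 2.32 Å and 2.39 Å in eight of ten of the card's reactions, 2.36 Å by the card's estimate, 2.39 Å in the calculation; Si4-C1: between 2.34 Å and 2.46 Å in eight of ten of the card's reactions, 2.41 Å by the card's estimate, 2.44 Å in the calculation.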